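`[H]/N=[CH:9]\[C@@H:7](C)C/[C:3](C)=[N:5]\O`

What happens to C7-C3, C9-N5, C7-C9 and C3-N5 in `[H]/N=[CH:9]\[C@@H:7](C)C/[C:3](C)=[N:5]\O>>[H]/N=[CH:9]\[N:5](O)[C@@:3]1(C)C[C@@H:7]1C`?

C7-C3 and C9-N5 are the bonds to make, C7-C9 is the bond to break, and C3-N5 drops to a single bond. A carbon-carbon bond forms, a carbon-nitrogen bond forms, a carbon-carbon bond breaks and a carbon-nitrogen double bond becomes a single bond: this step and the other members of its class, steps that start from one molecule, taken from a public data set and computed anew, share this pattern of bonds. Membership goes by the changing bonds and by which of them share an atom, not by what else the molecule bears; the largest member has 10 non-hydrogen atoms.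

The reactant is one open chain with an oxime at one end and an imine at the other. C3 carries a methyl group and the double bond to N5, and N5 carries a hydroxyl group. A methylene group links C3 to C7. C7 carries a methyl group and a hydrogen, and its remaining bond goes to C9. C9 is the imine carbon, with one hydrogen and a double bond to a nitrogen that bears a hydrogen of its own. At the saddle point the reacting atoms C3, N5, C9 and C7 form a ring of four atoms. The product `[H]/N=[CH:9]\[N:5](O)[C@@:3]1(C)C[C@@H:7]1C` has a new three-membered carbon ring of C3, C7 and the methylene carbon. C3 now bears N5 and its methyl group beside the two ring bonds, and N5, by single bonds, bears C3, C9 and the hydroxyl group. C9 now bears N5 where it bore C7.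

Measured from the minimum at the reactant end of the path, the two barriers share one level, B3LYP-D3(BJ)/def2-SVP in the gas phase, which also gave geometries and harmonic frequencies; in this class one molecule passes through the saddle point. To the electronic barrier is added the change in zero-point energy, the energy that a molecule's vibrations keep even at absolute zero. The electronic barrier of this step, 92.8 kcal/mol, becomes 89.1 kcal/mol with zero-point energy: the correction amounts to -3.7 kcal/mol. Among 99 steps of this class the correction runs from -3.3 kcal/mol to -1.5 kcal/mol in four cases of five, with -2.4 kcal/mol as its median; the step told here lies under that range. With only the electronic barrier of a further step in hand: take off 2.4 kcal/mol, keep 0.9 kcal/mol as margin; at least four of five counted steps lay inside. Tried on this step: 92.8 kcal/mol with 2.4 kcal/mol taken off comes to 90.4 kcal/mol; the calculation gives 89.1 kcal/mol: 1.3 kcal/mol off, outside the margin.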